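Five reacting atoms form the ring in which the bonds change in `CC[N+:8](=[CH2:9])[O-:6].COC[CH:5]=[S:7]>>CC[N:8]1[CH2:9][S:7][C@H:5](COC)[O:6]1`: three come from the nitrone `[CH2:9]=[N+:8]([O-:6])CC`, namely C9, N8 and O6, and two come from the thiocarbonyl compound `COC[CH:5]=[S:7]`, namely C5 and S7. The step drawn here, read from left to right, is a 1,3-dipolar cycloaddition of a nitrone to a thiocarbonyl group.

In the nitrone, N8 carries the ethyl group and a formal positive charge; it is joined to the methylene carbon C9 by a double bond and to O6, which carries a formal negative charge, by a single bond. In the thiocarbonyl compound, C5 bears one hydrogen and the methoxymethyl group and is joined to S7 by a double bond. Two bonds form, C9-S7 and O6-C5. Each links an atom of the nitrone to an atom of the thiocarbonyl compound: carbon to sulfur in C9-S7, oxygen to carbon in O6-C5. C9-N8 drops to a single bond, and S7-C5 drops to a single bond. The link between N8 and O6 is drawn single on both sides. The drawn product `CC[N:8]1[CH2:9][S:7][C@H:5](COC)[O:6]1` is a five-membered ring that runs N8, C9, S7, C5, O6 and back to N8, with the ethyl group on N8 and the methoxymethyl group on C5. In this ring S7 lies between C9 and C5, and O6 lies between C5 and N8. The product holds no formal charges, and C5 is a stereocentre. The transition state has the exo shape.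

Energies and bond orders now enter. What follows is electronic energy at B3LYP-D3(BJ)/def2-SVP in the gas phase, with each barrier counted from the complex of the two partners, wherever nothing else is named. In the same way, bond orders are Wiberg bond orders in the IAO basis. The atoms to look at are C9 and S7, and O6 and C5: at 2% of the stretch of the path in which the bonds change, the electronic energy at B3LYP-D3(BJ)/def2-SVP in the gas phase is 0.4 kcal/mol above the complex of the two partners, with C9-S7 at 2.84 Å (bond order 0.12), O6-C5 at 2.37 Å (0.16). Where does the transition state lie? The transition state comes at 37% of the stretch of the path in which the bonds change. How high does it stand? For the climb to it the calculation gives a barrier of 1.7 kcal/mol above the complex of the two partners, in electronic energy at B3LYP-D3(BJ)/def2-SVP in the gas phase. Beside this stands a barrier of 3.4 kcal/mol above the complex of the two partners, in electronic energy at ωB97M-V/def2-TZVP//B3LYP-D3(BJ)/def2-SVP in the gas phase. Is the transition state early or late? Judged by how far the bond changes have come at the transition state, 29% on average (under 40% early, over 60% late), the transition state is early; the per cent of the stretch says where it lies on the way, which is another measure. Along the path the bonds change in one stage.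

What do C9-S7 and O6-C5 look like beyond the saddle point? At 50% of the stretch of the path in which the bonds change, the electronic energy at B3LYP-D3(BJ)/def2-SVP in the gas phase is 1.0 kcal/mol above the complex of the two partners, with C9-S7 at 2.44 Å (bond order 0.42), O6-C5 at 1.89 Å (0.51). From the point at 50% of that stretch the energy has 18.5 kcal/mol yet to fall to the minimum at the product end of the path. The step has a reaction energy that comes to -17.5 kcal/mol between the minima at the two ends of the path, in electronic energy at B3LYP-D3(BJ)/def2-SVP in the gas phase.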